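`[CH2:7]=[NH+:8][CH2-:6].CN(C)[CH:5]=[CH2:1]`

You have C7-C1 and C6-C5 to make and two double bonds to give up: read them off `[CH2:7]=[NH+:8][CH2-:6].CN(C)[CH:5]=[CH2:1]>>CN(C)[C@@H:5]1[CH2:6][NH:8][CH2:7][CH2:1]1`. The step drawn here, read from left to right, is a 1,3-dipolar cycloaddition of an azomethine ylide to an alkene. What is the ylide, atom by atom? It is a chain of three atoms: C7 is a methylene end, double-bonded to N8, and N8 carries a hydrogen and the formal positive charge and is joined to C6, a methylene end with the formal negative charge. And the alkene? C5 carries the dimethylamino group and one hydrogen, and C1 is its methylene end. The new bonds close a ring of five atoms in the product: C5, C6, N8, C7 and C1. C7-N8 drops to a single bond, and C1-C5 drops to a single bond. What of the charges? In the product N8 and C6 are neutral, and C5 is a stereocentre. One level serves throughout, B3LYP-D3(BJ)/def2-SVP, and the energies are electronic; the structures are the gas-phase ones throughout, and a solvent model is laid on them in single-point calculations; each barrier stands above the separated molecules. This step's barrier is 4.2 kcal/mol in the gas phase and 7.8 kcal/mol in a conductor-like polarizable continuum model of acetonitrile: the change of medium shifts the barrier by +3.6 kcal/mol. With 112 steps of this class counted, the barrier shifts by a median of +2.4 kcal/mol, in eight of ten steps by +1.7 kcal/mol to +3.5 kcal/mol; this step, itself counted, lies above that span. As for a further step of this class, add 2.4 kcal/mol to the value in the gas phase, and the result estimates that step's barrier in the conductor-like model of acetonitrile, the margin being 1.1 kcal/mol (so far does the span reach from its median); what the margin covers is the shift's spread among the counted steps, not a model's error. Taking this step as the case, 4.2 kcal/mol plus 2.4 kcal/mol is 6.6 kcal/mol, while the conductor-like model of acetonitrile gives 7.8 kcal/mol, so that 1.2 kcal/mol lies between the two, outside the margin; with nothing added the gap would be 3.6 kcal/mol.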